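How far along its path does the saddle point of this step lie, and where does that stand among steps of its kind?

Good question, and we can take it slowly. Let us begin at the reactant end of the path, before any bond has started to change, with the reaction as drawn: `F[C:1][F:6].CC[C:2]#[C:9]c1cccc(Cl)c1>>CC[C:2]1=[C:9](c2cccc(Cl)c2)[C@:1]1(F)[F:6]`. The step drawn here, read from left to right, is an addition of a singlet carbene to an alkyne (a cyclopropene forms).

At that end of the path there are two molecules. One is the carbene `F[C:1][F:6]`: a single carbon atom, C1, holding two fluorine atoms, one of which carries the label F6. C1 has those two bonds and no other, and it bears no hydrogen. The other molecule is the alkyne `CC[C:2]#[C:9]c1cccc(Cl)c1`. Its triple bond joins C2 and C9, and the two ends of that bond carry different groups. C2 bears an ethyl group, attached through its methylene carbon. C9 bears a phenyl ring of six carbon atoms, with a chlorine atom on the ring at a position meta to the carbon attached to C9. Neither C2 nor C9 bears a hydrogen.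

Now read across to the product, `CC[C:2]1=[C:9](c2cccc(Cl)c2)[C@:1]1(F)[F:6]`. C1 is bonded to both C2 and C9, so a ring of three carbon atoms closes. Two bonds form, C1-C2 and C1-C9, and no bond is drawn as breaking. C2 and C9 stay joined, by a double bond in the ring where the alkyne has a triple bond. Both fluorine atoms stay on C1, which in the product has four bonds: two to fluorine and two to the ring carbons. The ethyl group stays on C2 and the chlorine-bearing phenyl ring stays on C9. The groups at the reacting atoms are thus the same at both ends of the path, and what differs is how C1, C2 and C9 are connected. That leaves two bonds to follow from the reactant end to the product end, C1-C2 and C1-C9, and your question is put to those two.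

A bond's progress is the share made of its change in Wiberg bond order from end to end of the path; the energies, electronic, in the gas phase, at B3LYP-D3(BJ)/def2-SVP, count from the complex of the two partners. The step has a barrier of 5.1 kcal/mol and a reaction energy of -50.7 kcal/mol. At the saddle point C1-C2 measures 2.04 Å (bond order 0.35) and C1-C9 measures 2.50 Å (bond order 0.24). 27%: so far, on the mean, the two forming bonds have come at the saddle point; over 207 steps of the class, computed alike, the median is 27%, and the middle eight tenths run from 20% to 36%: this step lies inside that span. Up to a reaction energy of -55.8 kcal/mol, their median, these steps make up the more downhill half, with saddle points at a median of 25%; the other half at 32%: in this class the bonds have come less far at the saddle points of the more downhill steps; this step is of the less downhill half. Three classes, computed alike and ordered by their median reaction energies, each with that median and, behind it, the median of how far the bonds have come at its saddle points: this step's class, 207 steps: -55.8 kcal/mol, 27%; a 1,3-dipolar cycloaddition of a nitrile oxide to an imine, 49 steps: -33.2 kcal/mol, 24%; a 1,5-shift of a silyl group between the two oxygens of a silyl enol ether of a 1,3-dicarbonyl compound, 49 steps: +0.7 kcal/mol, 50%. On a next step of this step's class allow for 9 points to either side of the class's median: eight of ten or more of its steps lie within that; less far the more downhill that next step is.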